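The drawn structures come first: `N(Cc1ccccc1)[C@@H:3](c1ccc[nH]1)c1oc(-c2cccc(c2)C)nn1.O=C1[N:5](C(c2c1cccc2)=O)[O:1]>>C(N[C:3](c1nnc(o1)-c1cc(C)ccc1)c1ccc[nH]1)c1ccccc1.C1(=O)[N:5]([OH:1])C(c2c1cccc2)=O`. On the left stand the substrate and the phthalimide oxyl. In the substrate, C3 bears H3, the nitrogen of a benzylamino group, a pyrrole ring and an oxadiazole ring, and the oxadiazole ring carries a methylphenyl group. In the phthalimide oxyl, O1 is bonded to N5 alone. On the right, the former H3 is bonded to O1 and C3 carries the three groups. The new bond is H3-O1, and the bond that breaks is C3-H3.

The drawing shows a hydrogen atom transfer to the phthalimide N-oxyl radical.

The forecaster was shown the drawings, the changing bonds, the method and what was asked, but no number. The forecaster reasoned that C3 would be an unusually weak site because its three groups could stabilise the developing radical. It argued that the amine nitrogen would offer its lone pair, that the pyrrole ring would spread the spin and that the oxadiazole ring would add an acceptor component. The forecaster expected the oxygen-hydrogen bond of the hydroxy imide to be fairly strong and the step to be clearly exothermic. The forecaster judged the oxygen to be electrophilic, so polar effects should help at the saddle point. Against this, the three groups on C3 would have to flatten and align with the breaking bond, at some cost in energy. Loss of zero-point energy was expected to reduce the barrier, while a small entropy penalty should add to it. The forecaster inferred a single free-energy barrier from these terms. Because the step should release energy, the forecaster expected an early transition state. It pictured a stretched C3-H3 bond and an H3-O1 distance that would be the longer of the two.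

The source of both energies and geometries is the neural network potential OrbMol v2. The potential imitates ωB97M-V/def2-TZVPD. A small network taught on like steps at the potential's target DFT level adjusted the electronic energies and left the geometries unchanged. Throughout, gas-phase free energy (low modes treated after Grimme, 1 atm and 298 K) is meant, measured from the partners' complex.

For this step the computation gives an activation barrier of 10.4 kcal/mol. The blind guess of 8.0 kcal/mol for the barrier came out 2.4 kcal/mol too low. This step has a reaction energy of -15.1 kcal/mol, from the first minimum to the last, with the products together as one complex. Just one starting conformer and arrangement of the partners was followed.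

Computed distances for the nitrogen-oxygen bond of the phthalimide oxyl are N5-O1 measuring 1.25 Å at the start of the path, N5-O1 measuring 1.31 Å at the saddle point and N5-O1 measuring 1.37 Å at the path's end. The breaking bond appears with a C3-H3 distance of 1.10 Å at the path's reactant end and C3-H3 measuring 1.24 Å in the transition structure. The guess of 1.25 Å for C3-H3 came out 0.01 Å too long. The new bond shows an H3-O1 distance of 0.98 Å at the product end and H3-O1 measuring 1.38 Å at the saddle. The guess of 1.30 Å for H3-O1 came out 0.08 Å too short. The drawing leaves out a hydrogen bond from a hydrogen on nitrogen that stays on its atom to a carbonyl oxygen (two bonds from N5), present at the transition state and at the end. The saddle point lies below the separated partners. The correction enters the electronic energy only, and the thermal terms are the potential's own.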